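`COc1ccc([C:2]2=[CH:3][C@@H:5]3[C:8](=O)[O:9][C@H:6]2[CH:7]=[CH:10]3)cc1>>O=[C:8]=[O:9].COc1ccc(-[c:2]2[cH:6][cH:7][cH:10][cH:5][cH:3]2)cc1`

`O=[C:8]1[C@H:5]2[CH:10]=[CH:7][C@@H:6]([O:9]1)[CH:2]=[CH:3]2>>O=[C:8]=[O:9].[cH:5]1[cH:10][cH:7][cH:6][cH:2][cH:3]1`

The two reactions drawn here belong to one class: read from left to right, each is a retro-Diels-Alder loss of carbon dioxide from the bicyclic adduct of a 2-pyrone and an alkyne.

The single change between the two structures is the group on C2: the 4-methoxyphenyl member bears a 4-methoxyphenyl group there, attached through the ring carbon para to the methoxy group, and the hydrogen member bears a hydrogen atom. Each reactant is built on a ring of six carbon atoms, and a cyclic ester bridge of one carbonyl carbon and one oxygen atom spans two opposite positions of that ring. C5 and C6 are the bridgeheads. C5 is bonded to C3 and C10, and C6 is bonded to C2 and C7; C2-C3 and C7-C10 are drawn as double bonds. The bridge joins C8 to C5 and O9 to C6, with C8 and O9 bonded to each other. In both reactions C5-C8 and C6-O9 break, and no new bond forms between atoms that were unbonded. C8, O9 and the carbonyl oxygen leave as carbon dioxide, in which O9-C8 is a double bond. The changed group sits next to a reacting atom: C2 belongs to neither breaking bond, but it is bonded directly to C6, which loses O9. C2, C3, C5, C6, C7 and C10 stay behind as a benzene ring. The hydrogen member thus gives benzene, and the 4-methoxyphenyl member gives a benzene ring with the 4-methoxyphenyl group on C2.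

At 1.0 kcal/mol or less a gap counts as too close to call; both members' barriers are counted from the reactant at its lowest located minimum; every barrier below is computed at B3LYP-D3(BJ)/def2-SVP in the gas phase; no structure is optimised anew for the other kind of energy: geometries and harmonic frequencies are those of B3LYP-D3(BJ)/def2-SVP; for the free energies every molecule counts as an ideal gas at 1 atm and 298.15 K. In electronic energy one finds a barrier of 15.5 kcal/mol for the 4-methoxyphenyl member and of 13.9 kcal/mol for the hydrogen member; the hydrogen member's is the lower by 1.6 kcal/mol. The 4-methoxyphenyl member comes to a barrier of 13.4 kcal/mol in free energy, the hydrogen member to one of 12.1 kcal/mol: the two lie 1.3 kcal/mol apart, and the hydrogen member has the lower barrier. From electronic energy to free energy the 4-methoxyphenyl member's barrier moves by -2.1 kcal/mol and the hydrogen member's by -1.8 kcal/mol: the gap (the hydrogen member's barrier less the 4-methoxyphenyl member's) goes from -1.6 kcal/mol to -1.3 kcal/mol and so moves by 0.3 kcal/mol. Among 329 counted pairs that 247 reactions of the class form, the same change of the kind of energy moves a barrier by 1.9 kcal/mol in the median and a pair's gap by 0.2 kcal/mol, sizes without sign; eight of ten gaps move by 0.4 kcal/mol or less; of the 129 pairs with a called gap in electronic energy the order is the same in free energy for 103, the other way round for none and too close to call for 26; this pair is one of those counted. Should a further pair of this class come up, the gap in electronic energy carries over to free energy as it is, within 0.4 kcal/mol in eight cases of ten; against a gap's 0.2 kcal/mol, a barrier's own median move is 1.9 kcal/mol: twice as much or more; the 0.4 kcal/mol comes from the spread of the gaps' moves and says nothing of the error of the harmonic treatment. Here the gap moves by 0.3 kcal/mol, which is within the allowance of 0.4 kcal/mol; the order of the two holds, with the hydrogen member the lower in electronic energy as in free energy.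

How often such an estimate holds was counted on some computed cases of the class; for further cases it may hold less often.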